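Exam question: for the step `CC(=O)/[CH:4]=[N+:2](/C)[O-:3].c1coc([C:5]#[CH:8])n1>>CC(=O)[C@H:4]1[N:2](C)[O:3][CH:8]=[C:5]1c1ncco1`, how high is the barrier, and how far does that number differ from one level of theory to another?

Two bonds have to be made, C4-C5 and O3-C8. No bond of the drawing has to be broken outright: the double bond C4-N2 drops to a single bond, and the triple bond C5-C8 drops to a double bond. On the left, C4 carries a hydrogen and an acetyl group, N2 carries a methyl group and the formal positive charge, and O3 carries the formal negative charge. In the second molecule, C5 carries the oxazole ring, joined at the ring carbon between its oxygen and its nitrogen, and C8 carries a hydrogen. C4 bonds to C5 and O3 bonds to C8, so a ring closes: in the product, C4, N2, O3, C8 and C5 make a five-membered ring, and the oxazole ring stands on C5. The product has no formal charge on N2 or on O3.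

As drawn, from left to right, this step is a 1,3-dipolar cycloaddition of a nitrone to an alkyne.

At the saddle point the reacting atoms form a ring of five atoms, and the carbonyl group on C4 is s-trans. The saddle point and the minima on both sides were optimised at B3LYP-D3(BJ)/def2-SVP. Each of the other three levels is a single point on those geometries. What does going to each of them do to the barrier? How high is the barrier at each one? And what are the reaction energies?

As a convention for what comes now, the level is B3LYP-D3(BJ)/def2-SVP in the gas phase, the energies are given in electronic energy and a barrier is counted from the separated molecules, unless something else is named.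

Take the levels one functional after another. In the calculation, going from B3LYP-D3(BJ)/def2-SVP to PBE0-D3(BJ)/def2-TZVP//B3LYP-D3(BJ)/def2-SVP, in electronic energy in the gas phase, raises the barrier, counted from the separated molecules, by 2.6 kcal/mol. The next level has the basis set of the geometry's own level, with another functional: going from B3LYP-D3(BJ)/def2-SVP to ωB97X-D/def2-SVP//B3LYP-D3(BJ)/def2-SVP, in electronic energy in the gas phase, raises the barrier, counted from the separated molecules, by 2.0 kcal/mol. The third level has that functional with another basis set: going from B3LYP-D3(BJ)/def2-SVP to ωB97X-D/6-311+G(d,p)//B3LYP-D3(BJ)/def2-SVP, in electronic energy in the gas phase, raises the barrier, counted from the separated molecules, by 5.0 kcal/mol.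

Now the barriers themselves, in the same order of levels. The saddle point as optimised carries a 5.7 kcal/mol barrier above the separated molecules, in electronic energy at B3LYP-D3(BJ)/def2-SVP in the gas phase. The first single point yields an 8.3 kcal/mol barrier above the separated molecules, in electronic energy at PBE0-D3(BJ)/def2-TZVP//B3LYP-D3(BJ)/def2-SVP in the gas phase. The second single point yields a 7.7 kcal/mol barrier above the separated molecules, in electronic energy at ωB97X-D/def2-SVP//B3LYP-D3(BJ)/def2-SVP in the gas phase. The third single point returns a 10.7 kcal/mol barrier above the separated molecules, in electronic energy at ωB97X-D/6-311+G(d,p)//B3LYP-D3(BJ)/def2-SVP in the gas phase.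

The product side remains, with the two new bonds in place and the ring closed. Here the order of levels stays as it was. The optimised minima have a reaction energy that comes to -53.1 kcal/mol between the separate, relaxed molecules of the two sides, in electronic energy at B3LYP-D3(BJ)/def2-SVP in the gas phase. The first single point yields a reaction energy that comes to -54.9 kcal/mol between the separate, relaxed molecules of the two sides, in electronic energy at PBE0-D3(BJ)/def2-TZVP//B3LYP-D3(BJ)/def2-SVP in the gas phase. The second single point yields a reaction energy that comes to -59.4 kcal/mol between the separate, relaxed molecules of the two sides, in electronic energy at ωB97X-D/def2-SVP//B3LYP-D3(BJ)/def2-SVP in the gas phase. The third single point returns a reaction energy that comes to -53.3 kcal/mol between the separate, relaxed molecules of the two sides, in electronic energy at ωB97X-D/6-311+G(d,p)//B3LYP-D3(BJ)/def2-SVP in the gas phase.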